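Student: Which bonds have to be made and which broken in `C[N:4]1[C:8](=[O:7])[C:9](=[O:3])[CH:10]=[C:1]1C1CC1>>C/[N:4]=[C:1](\C1CC1)[CH:10]=[C:9]=[O:3].[C-:8]#[O+:7]`?

Tutor: N4-C8 and C8-C9 are the two bonds that break, and the bonds made lie between atoms already joined: N4-C1 rises to a double bond, and C9-C10 rises to a double bond. As drawn, from left to right, this step is a loss of carbon monoxide from a pyrrole-2,3-dione to an imidoylketene. On the left stands one molecule, a five-membered ring of N4, C8, C9, C10 and C1. C8 and C9 are neighbouring ring carbons, and each carries a carbonyl oxygen: O7 on C8, O3 on C9. C10 bears the ring's one hydrogen. N4 carries a methyl group, and C1 carries a cyclopropyl group. On the right stand two molecules. One is carbon monoxide, made of C8 and O7, drawn with a triple bond between them, a formal negative charge on C8 and a formal positive charge on O7. The other is an open chain: C10-C1, the ring's carbon-carbon double bond, drops to a single bond, which gives an imine unit at N4 and C1 and a ketene unit at C10, C9 and O3. The drawing places the methyl group on N4 trans to C10 across N4-C1.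

For both reaction energies the reactant side's energy is taken off the product side's: a difference between the separate, relaxed molecules of the two sides; throughout this class one molecule becomes two; a single level serves throughout, B3LYP-D3(BJ)/def2-SVP in the gas phase, for geometries and harmonic frequencies too; free energies are for ideal gases at 298.15 K, each species at 1 atm. This step has an electronic reaction energy of 43.2 kcal/mol; in free energy it stands at 27.9 kcal/mol: a correction of -15.3 kcal/mol. -11.9 kcal/mol is the entropy term by itself: splitting one molecule into two trades vibration for translation and rotation; zero-point energy and thermal enthalpy make up the other -3.4 kcal/mol of the correction. Over all 8,144 computed steps in which one molecule becomes two, whatever their class, none larger than 24 non-hydrogen atoms, the median of the corrections is -15.1 kcal/mol and four in five fall between -17.1 kcal/mol and -13.3 kcal/mol; without a class to go by, the estimate is the electronic reaction energy less 15.1 kcal/mol, give or take 2.0 kcal/mol. That margin comes from the steps counted, most of which lose a small molecule, and does not hold for every class: many steps that split a molecule take off about 18 kcal/mol. Within the class, over 226 counted steps, the correction has its median at -16.5 kcal/mol; -17.0 kcal/mol to -15.8 kcal/mol holds four of five; the step told here stands over that range. To estimate the reaction energy in free energy of a further step of this class, take 16.5 kcal/mol off its electronic reaction energy and allow 0.7 kcal/mol, that range's farthest reach from its median; a margin here is on the correction alone, not on the reaction energy's own accuracy. The coarser rule, worked on this step, gives 28.1 kcal/mol where the calculation has 27.9 kcal/mol: 0.2 kcal/mol apart, inside the coarser rule's margin of 2.0 kcal/mol. The class's rule on this step: 43.2 kcal/mol less 16.5 kcal/mol gives 26.7 kcal/mol, 1.2 kcal/mol from the computed 27.9 kcal/mol, outside the class's margin of 0.7 kcal/mol; on this step the rule by the count of molecules is the closer of the two. On the same geometries the more reliable ωB97M-V/def2-TZVP gives this step an electronic reaction energy of +32.3 kcal/mol.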